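In the reaction `C[C@@H:5]1[CH:9]=[C:8](c2ccco2)[CH2:4][C:1]1=[O:6]>>C/[CH:5]=[CH:9]\[C:8](c1ccco1)=[CH2:4].[C-:1]#[O+:6]`, the five-membered ring of the reactant carries a methyl group on C5 and a furan ring on C8, joined through the furan carbon next to the furan oxygen. C1 is a carbonyl carbon, double-bonded to O6, and it has two ring neighbours: C5, which bears the methyl group and one hydrogen, and C4, a methylene carbon. The ring's carbon-carbon double bond is C9-C8. C9 is bonded to C5 and C8 to C4, so each ring neighbour of C1 stands directly beside one end of that double bond.

The products show what has to happen. C1 and O6 leave as carbon monoxide, `[C-:1]#[O+:6]`, and the other four ring carbons remain as the open chain of the diene `[CH2:4]=[C:8](/[CH:9]=[CH:5]\C)c1ccco1`. C5-C1 and C4-C1 break, and these are the two bonds that break in this step. Loss of C1 leaves C5 and C4 each lacking one bond, while the chain C5, C9, C8, C4 still has its double bond at the centre. Redrawing the chain puts the double bonds at its ends: C5-C9 rises to a double bond, C8-C4 rises to a double bond, and C9-C8 drops to a single bond. C1, left with O6 as its one partner, is drawn with a triple bond to it and with formal charges of opposite sign on the two atoms. C5 is the one stereocentre of the reactant; in the diene it is an alkene carbon. The new C5-C9 double bond is drawn with the methyl group and C8 on the same side. The methyl group stays on C5, and the furan ring stays on C8, next to the methylene end at C4.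

Each number in a solvent rests on single points at the gas-phase geometries, in electronic energy at B3LYP-D3(BJ)/def2-SVP, and is set against the gas phase; the barrier is counted from the minimum at the reactant end of the path; up to 0.5 kcal/mol counts as about the same. The calculation gives this step a barrier of 57.4 kcal/mol in the gas phase. In acetonitrile the conductor-like model raises the barrier by 2.0 kcal/mol and SMD raises it by 3.4 kcal/mol. In toluene the conductor-like model raises the barrier by 1.1 kcal/mol and SMD raises it by 2.6 kcal/mol. Of the two solvents in the conductor-like model, acetonitrile gives the higher barrier, by 0.9 kcal/mol. By charge is meant the IAO charge. The labelled atoms as drawn are the carbonyl carbon C1 and its oxygen O6, the methylene carbon C4, the methyl-bearing carbon C5 and the alkene carbons C8 and C9; at them C5-C1 and C4-C1 break, C5-C9 and C8-C4 rise to double bonds, C9-C8 drops to a single bond, and C1-O6 rises to the triple bond of carbon monoxide. The labelled atoms bear 0.41 e less charge, whatever its sign, at the transition state than at the reactant end of the path. Take 100 steps computed alike whose labelled atoms bear over 0.10 e less charge, signs aside, at the transition state: acetonitrile in the conductor-like model lowers the barrier in 31 of them, leaves it about the same in 36 and raises it in 33; this step is among the 33 with the higher barrier; in SMD acetonitrile raises this step's barrier.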